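Let us begin with what the forecaster could see: the two structures, which bonds change, the level, the medium and what was asked of it. It could see no number of the calculation, neither an energy nor a length. So we put on the board what it had, with labels on the reacting atoms: `CC(=O)[C:2]#[N+:5][N-:1]C.COC[C:3]#[CH:8]>>COC[c:3]1[c:2](C(C)=O)[n:5][n:1](C)[cH:8]1`.

The step drawn here, read from left to right, is a 1,3-dipolar cycloaddition of a nitrile imine to an alkyne.

Partner A is `C[N-:1][N+:5]#[C:2]C(C)=O`, which bears N1, C2 and N5, and partner B is `[CH:8]#[C:3]COC`, which bears C3 and C8.

Let us read the drawing slowly. Partner A carries a methyl group on N1 and an acetyl group on C2, with N5 between those two atoms. Partner B carries a methoxymethyl group on C3, and C8 is its terminal carbon, bearing a hydrogen. The new bonds are C2-C3 and N1-C8. The product on the right is a five-membered ring that holds two adjacent nitrogen atoms, with the acetyl and methoxymethyl groups on neighbouring ring carbons.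

Now we follow the forecaster. The forecaster reasoned that the acetyl group on C2 would pull electron density out of partner A and lower its accepting orbital. It reasoned that partner B would then act as the electron-rich side and that its methoxymethyl group would perturb it only weakly. In the accepting orbital the larger lobe should sit on N1, and in the donating orbital of partner B the larger lobe should sit on C8. The forecaster concluded that the N1-C8 contact would be the more advanced one at the transition state. It expected C2-C3 to trail, and it thought that the approach of the acetyl group to the methoxymethyl group would hold that contact back. The forecaster expected N1-C8 to be the shorter of the two.

What about the height of the step? The forecaster assumed that leaving the complex would cost the complexation energy and the distortion of both partners. It reasoned that the acetyl group would ease that cost, and it thought that putting the two substituents on adjacent ring carbons would nudge the barrier up. The forecaster inferred one figure for the barrier above the complex of the two partners from these costs. The forecaster judged that both forming bonds would still be long at the saddle point, so the transition state should lie early.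

Now we turn to the calculation. Before any energy goes on the board, we fix the convention: unless the sentence names something else, read every energy as electronic energy at ωB97M-V/def2-TZVP on geometries from B3LYP-D3(BJ)/def2-SVP in the gas phase and every barrier as measured from the complex of the two partners.

How high is the step? For its height the calculation gives an 11.4 kcal/mol barrier in electronic energy above the complex of the two partners at ωB97M-V/def2-TZVP//B3LYP-D3(BJ)/def2-SVP in the gas phase.

The blind forecast of 13.0 kcal/mol for the barrier in electronic energy above the complex of the two partners at ωB97M-V/def2-TZVP//B3LYP-D3(BJ)/def2-SVP in the gas phase came out 1.6 kcal/mol too high, which counts as a hit.

Over the whole step we then read a reaction energy that comes to -112.3 kcal/mol in electronic energy between the minima at the two ends of the path at ωB97M-V/def2-TZVP//B3LYP-D3(BJ)/def2-SVP in the gas phase.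

Next we go to the saddle point and take the forming bonds one at a time. The optimised structure has a C2-C3 distance of 2.35 Å at the transition state.

The forecast of 2.38 Å for C2-C3 came out 0.03 Å too long, which counts as a hit.

The other forming bond shows an N1-C8 distance of 2.45 Å.

The forecast of 2.18 Å for N1-C8 came out 0.27 Å too short. The guess that N1-C8 would be shorter than C2-C3 does not hold.

For scale we set beside these a C2-C3 distance of 1.43 Å at the product end of the path and an N1-C8 distance of 1.37 Å.

Distances alone leave us short of a measure of progress, so we add one: bond orders are Wiberg bond orders in the IAO basis and charges are IAO charges, at B3LYP-D3(BJ)/def2-SVP. The forming bonds appear as C2-C3 with a bond order of 0.21 at the transition state and N1-C8 with a bond order of 0.17. Inside the partners we find C2-N5 with a bond order of 1.97 and C3-C8 with a bond order of 2.65.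

How far have the forming bonds come? C2-C3 has covered 16% of the way to its product bond order, and N1-C8 has covered 13% of the way to its product bond order. Read side by side, C2-C3 and N1-C8 are about equally far along at the transition state.

The two forming bonds have made 15% of their change in bond order on average at the transition state.

Along the path the bonds change in one stage.

The blind forecast that the transition state would be early holds: the saddle point is early.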